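`CO/[CH:4]=[CH:1]/[CH:8]=[CH:6]/C.FC(F)[CH:7]=[O:2]>>CO[C@H:4]1[CH:1]=[CH:8][C@@H:6](C)[O:2][C@H:7]1C(F)F`

`C/[CH:6]=[CH:8]/[CH:1]=[CH:4]/C=O.FC(F)[CH:7]=[O:2]>>C[C@@H:6]1[CH:8]=[CH:1][C@H:4](C=O)[C@H:7](C(F)F)[O:2]1`

Taken from left to right as drawn, each of the two reactions is a hetero-Diels-Alder reaction of a diene with a heterodienophile.

The methoxy member and the formyl member have the same partner on the left-hand side: the heterodienophile, a carbonyl compound whose C7 carries a difluoromethyl group and a double bond to O2. Facing it in each member stands a carbon chain with the double bonds C4-C1 and C8-C6, joined through C1-C8, and with a methyl group on C6. The right-hand side of each member is one molecule, a ring of six atoms running C4, C1, C8, C6, O2, C7. Two bonds are new there: C4-C7 forms between the chain and the carbonyl carbon, and C6-O2 forms between the opposite chain end and the carbonyl oxygen. The double bonds of the left-hand side are gone: C4-C1 drops to a single bond, C8-C6 drops to a single bond, and C7-O2 drops to a single bond. C1-C8 rises to a double bond. The one group that is changed stands on C4: a methoxy group, bound through its oxygen, in the methoxy member, and a formyl group, bound through its carbon, in the formyl member. On the left-hand side it sits on a chain end, directly on an atom whose bonds change; on the right-hand side it sits on that same atom, now a ring carbon bonded to C7.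

Either member's reaction energy is a difference between the separate, relaxed molecules of the two sides: right-hand side less left-hand side; gas phase and electronic energy are common to the four reaction energies; the structures of reactants and products were optimised once, at B3LYP-D3(BJ)/def2-SVP, and both levels use them; lower means further towards the negative; at 1.0 kcal/mol or less apart, two reaction energies are too close to call.

At B3LYP/def2-SVP the reaction energy of the methoxy member is -20.4 kcal/mol and that of the formyl member -18.8 kcal/mol: the methoxy member is lower in reaction energy by 1.6 kcal/mol.

At B3LYP-D3(BJ)/def2-SVP, -27.5 kcal/mol is computed as the reaction energy of the methoxy member, -26.8 kcal/mol as that of the formyl member; neither is named as the lower, since 0.7 kcal/mol is too close to call.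

Subtracting the methoxy member's reaction energy from the formyl member's gives the energy of a formal exchange: the formyl member's reaction forwards, the methoxy member's backwards.

Putting B3LYP-D3(BJ)/def2-SVP in place of B3LYP/def2-SVP shifts the methoxy member's reaction energy by -7.1 kcal/mol and the formyl member's by -8.0 kcal/mol: the difference goes from +1.6 kcal/mol to +0.7 kcal/mol, a change of 0.9 kcal/mol.

From 1,358 reactions of this class 1,499 pairs were formed and counted: a pair's difference changes by a median of 0.4 kcal/mol, against 6.8 kcal/mol for a reaction energy alone, both as sizes; in eight pairs out of ten the change is 1.3 kcal/mol or less; of 1,148 pairs with a lower member at B3LYP/def2-SVP, that member is still the lower at B3LYP-D3(BJ)/def2-SVP in 1,013, the other one in 6, and the call is too close in 129; this pair is one of the pairs counted for the class.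

For a pair of the class that was not counted, the difference at B3LYP/def2-SVP is kept as the estimate at B3LYP-D3(BJ)/def2-SVP, with 1.3 kcal/mol either way covering eight cases out of ten; in 1,013 of the 1,148 ranked pairs the lower member stays the same; single reaction energies are shifted at least twice as much, 6.8 kcal/mol against 0.4 kcal/mol in the median; agreement between the two settings is counted; the accuracy of either level is a separate matter.

In this pair the difference changes by 0.9 kcal/mol, within the rule's 1.3 kcal/mol; and a ranking is possible at B3LYP/def2-SVP (the methoxy member lower) but not at B3LYP-D3(BJ)/def2-SVP.

How often such an estimate holds was counted on some computed cases of the class; for further cases it may hold less often.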